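Start with what surrounds the reacting atoms in `FC(F)(F)c1cn[c:1]([N:8]=[N+:4]=[N-:3])[n:7]c1>>FC(F)(F)c1cn[c:1]2[n:8][n:4][n:3][n:7]2c1`. The reactant has a six-membered ring with two nitrogens. C1 carries the azide group through N8, and N7 is the ring nitrogen bonded to C1. N3 is the terminal nitrogen of that azide. The trifluoromethyl group sits on the ring carbon opposite C1. On the right side, the new bond N7-N3 forms. The product carries a five-membered ring of four nitrogens and one carbon, fused to the six-membered ring. As drawn, from left to right, this step is an azide-tetrazole ring closure.

What would you predict from the drawing alone? The forecaster reasoned that the lone pair of N7 attacks the end of the azide. It expected the second ring nitrogen to make N7 a modest donor. It expected the trifluoromethyl group to withdraw further density, which should make the closure somewhat harder. And the balance between the two forms? The forecaster reasoned that the closed form gains a new sigma bond and a stabilised five-membered ring. It reasoned that the closed form gives up the strong cumulated bonding of the azide and forces positive character onto N7. The electron-poor ring and the trifluoromethyl group would tolerate that poorly. The forecaster expected the two forms to lie almost level, with the closed form marginally downhill.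

How high is the saddle point? The level is ωB97M-V/def2-TZVP//B3LYP-D3(BJ)/def2-SVP in the gas phase and the energies are given in electronic energy, unless something else is named; a barrier is counted from the reactant at its lowest located minimum. The calculation gives a 24.4 kcal/mol barrier in electronic energy above the reactant at its lowest located minimum at ωB97M-V/def2-TZVP//B3LYP-D3(BJ)/def2-SVP in the gas phase. On the height of the saddle point, the blind forecast of 23.0 kcal/mol for the barrier in electronic energy above the reactant at its lowest located minimum at ωB97M-V/def2-TZVP//B3LYP-D3(BJ)/def2-SVP in the gas phase was 1.4 kcal/mol too low, which counts as a hit.

Now you can leave the bare electronic energy behind. Adding the zero-point energy gives you a 23.8 kcal/mol barrier in electronic energy with zero-point energy above the reactant at its lowest located minimum at ωB97M-V/def2-TZVP//B3LYP-D3(BJ)/def2-SVP in the gas phase. The enthalpy of activation is the difference in enthalpy between the transition state and the reactant, with zero-point energy, thermal energy and the pressure-volume term included. For this step you get a 23.2 kcal/mol barrier in enthalpy above the reactant at its lowest located minimum at ωB97M-V/def2-TZVP//B3LYP-D3(BJ)/def2-SVP in the gas phase. Going from electronic energy to enthalpy at B3LYP-D3(BJ)/def2-SVP in the gas phase lowers the barrier, counted from the reactant at its lowest located minimum, by 1.2 kcal/mol. Next comes a 24.5 kcal/mol barrier in free energy (harmonic, 1 atm) above the reactant at its lowest located minimum at ωB97M-V/def2-TZVP//B3LYP-D3(BJ)/def2-SVP in the gas phase. Treating the low modes after Grimme gives a 24.4 kcal/mol barrier in free energy (low modes after Grimme, 1 atm) above the reactant at its lowest located minimum at ωB97M-V/def2-TZVP//B3LYP-D3(BJ)/def2-SVP in the gas phase. With the other standard state you have a 24.5 kcal/mol barrier in free energy (harmonic, 1 M) above the reactant at its lowest located minimum at ωB97M-V/def2-TZVP//B3LYP-D3(BJ)/def2-SVP in the gas phase and a 24.4 kcal/mol barrier in free energy (low modes after Grimme, 1 M) above the reactant at its lowest located minimum at ωB97M-V/def2-TZVP//B3LYP-D3(BJ)/def2-SVP in the gas phase. Going from electronic energy to free energy (low modes after Grimme, 1 M) at B3LYP-D3(BJ)/def2-SVP in the gas phase moves the barrier, counted from the reactant at its lowest located minimum, by 0.0 kcal/mol, which counts as about the same.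

From where do you count? So far the zero has been the reactant at its lowest located minimum. The path has a starting point of its own, and there the calculation places a 24.4 kcal/mol barrier in electronic energy above the minimum at the reactant end of the path at ωB97M-V/def2-TZVP//B3LYP-D3(BJ)/def2-SVP in the gas phase.

Where does the step lead? You get a reaction energy in electronic energy between the minima at the two ends of the path at ωB97M-V/def2-TZVP//B3LYP-D3(BJ)/def2-SVP in the gas phase that comes to 2.5 kcal/mol. The calculation also has a reaction energy in electronic energy between the separate, relaxed molecules of the two sides at ωB97M-V/def2-TZVP//B3LYP-D3(BJ)/def2-SVP in the gas phase that comes to 2.5 kcal/mol. Next comes a reaction energy in electronic energy between the minima at the two ends of the path at B3LYP-D3(BJ)/def2-SVP in the gas phase that comes to 7.6 kcal/mol. The blind forecast of -1.0 kcal/mol for the reaction energy in electronic energy between the separate, relaxed molecules of the two sides at ωB97M-V/def2-TZVP//B3LYP-D3(BJ)/def2-SVP in the gas phase was 3.5 kcal/mol too low.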